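Which bonds get made and broken, by atom label, comes straight off the drawing: `[N-:9]=[N+:7]=[O:8].C[Si](C)(C)CC[C:3]#[CH:5]>>C[Si](C)(C)CC[c:3]1[n:9][n:7][o:8][cH:5]1`. As drawn, from left to right, this step is a 1,3-dipolar cycloaddition of nitrous oxide to an alkyne. Left side, first molecule: `[N-:9]=[N+:7]=[O:8]`, three atoms in a chain, N9, N7, O8, drawn with a double bond on each side of the middle atom. The formal negative charge is on the end atom N9 and the formal positive charge on the middle atom N7; O8, the other end, has no formal charge. Second molecule: `C[Si](C)(C)CC[C:3]#[CH:5]`, a terminal alkyne with C3 triple-bonded to C5. C5 is the terminal carbon and carries a hydrogen. C3 carries a two-carbon chain ending in the trimethylsilyl group. Right side, one molecule: `C[Si](C)(C)CC[c:3]1[n:9][n:7][o:8][cH:5]1`, a five-membered ring, read round as C3, N9, N7, O8, C5. Two bonds are new. O8-C5 forms between the oxygen end of the chain and the hydrogen-bearing carbon, and N9-C3 forms between the nitrogen end and the carbon with the silyl chain. O8-N7 drops to a single bond. C5-C3, triple in the alkyne, is a ring bond on the product side. The formal charges on N9 and N7 are gone from the drawn product. The class is one in which two molecules become one; geometries, harmonic frequencies and energies are all computed at B3LYP-D3(BJ)/def2-SVP in the gas phase; for both reaction energies the reactant side's energy is taken off the product side's: a difference between the separate, relaxed molecules of the two sides. A correction of +4.0 kcal/mol leads from this step's reaction energy of -46.0 kcal/mol in electronic energy to -42.0 kcal/mol with zero-point energy. Joining two molecules into one turns part of their free motion into vibrations; each vibration holds zero-point energy even at absolute zero, and the product side carries more of that energy. For the 22,029 computed steps of whatever class in which two molecules become one, the largest with 28 non-hydrogen atoms, the corrections have their median at +4.5 kcal/mol; +3.4 kcal/mol to +5.6 kcal/mol holds four in five; for a step whose class is not counted, that gives: electronic reaction energy plus 4.5 kcal/mol, margin 1.1 kcal/mol. That count is mostly of cycloadditions, though, and a whole class of any kind can lie outside its margin. Within the class, over 56 counted steps, the correction has its median at +3.5 kcal/mol; +3.2 kcal/mol to +3.9 kcal/mol holds four of five; this step lies over that range. The reaction energy with zero-point energy of a further step of this class is estimated by its electronic reaction energy plus 3.5 kcal/mol, the margin being 0.4 kcal/mol, as far as that range reaches from the median; both margins are on the correction between the two kinds of energy, neither on the level's own error. This step by the coarser rule: -41.5 kcal/mol, against -42.0 kcal/mol from the calculation, a gap of 0.5 kcal/mol, inside that rule's margin of 1.1 kcal/mol. By the class's rule the estimate is -46.0 kcal/mol plus 3.5 kcal/mol, or -42.5 kcal/mol: a gap of 0.5 kcal/mol to the computed -42.0 kcal/mol, outside that rule's margin of 0.4 kcal/mol; the two estimates are equally close.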